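What could a forecaster see of this step, and what could it not see? It saw the structures and the bonds that change, and it saw no number of the calculation. The reaction as drawn is `COc1cccc([C@@H:4]([CH2:8][CH:5]=[CH2:7])[CH:2]=[CH2:6])c1>>COc1cccc(/[CH:4]=[CH:2]\[CH2:6][CH2:7][CH:5]=[CH2:8])c1`. As drawn, from left to right, this step is a Cope rearrangement.

What can be read off the drawing alone? C4 carries the methoxyphenyl ring, the vinyl group made of C2 and C6, and the methylene carbon C8, which leads on to the double bond between C5 and C7. C8-C4 breaks and C7-C6 forms. C4-C2 and C5-C8 each rise to a double bond, while C2-C6 and C7-C5 each drop to a single bond. In the product the ring stands on C4, at one end of a double bond.

From here on the drawing gives out, and the rest was inference. The forecaster reasoned that the aryl ring would pass into conjugation with the new double bond. It concluded that the step would clearly release energy. That release should pull the transition state toward the reactant side. The forecaster argued that the aryl group on C4 would stabilise partial radical character at that carbon. It expected the breaking C8-C4 to be noticeably longer than the forming C7-C6 at the transition state. The barrier was expected to come out below that of the unsubstituted parent rearrangement. The forecaster concluded that the transition state would be early since the breaking bond should have progressed further than bond formation.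

Each of these claims needs its own number, and the saddle point has to be established before any of them. The calculation locates one with a single imaginary frequency of 471i cm-1, and the reacting atoms there form a ring of six atoms in a chair. The path has a single stage.

What span do the two bonds have to cover? The breaking bond starts from a C8-C4 distance of 1.56 Å at the reactant end of the path, and the forming bond ends at a C7-C6 distance of 1.55 Å at the product end of the path. The optimised saddle point has a C7-C6 distance of 2.18 Å at the transition state. The forecast of 2.02 Å for C7-C6 was 0.16 Å too short. The breaking bond stands at a C8-C4 distance of 2.13 Å. The forecast of 2.20 Å for C8-C4 was 0.07 Å too long, which counts as a hit. C7-C6 at the transition state, 2.18 Å, is longer than C8-C4, 2.13 Å.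

Next come the energies, and their terms have to be fixed beforehand: here the level is M06-2X/def2-TZVP//B3LYP-D3(BJ)/def2-SVP in the gas phase, energies are told in electronic energy with zero-point energy and a barrier is measured from the minimum at the reactant end of the path, save where something else is named. What separates the two ends of the path? The calculation arrives at a -2.7 kcal/mol reaction energy in electronic energy with zero-point energy between the minima at the two ends of the path at M06-2X/def2-TZVP//B3LYP-D3(BJ)/def2-SVP in the gas phase. Does a continuum medium move the climb? At B3LYP-D3(BJ)/def2-SVP, in electronic energy, the SMD (solvation model based on density) continuum model of acetonitrile in place of the gas phase moves the barrier, counted from the reactant at its lowest located minimum, by 0.4 kcal/mol: the two values count as about the same. For the other medium, at B3LYP-D3(BJ)/def2-SVP, in electronic energy, the SMD (solvation model based on density) continuum model of toluene in place of the gas phase moves the barrier, counted from the reactant at its lowest located minimum, by 0.3 kcal/mol: the two values count as about the same. How much hangs on the choice of method? With the saddle point and the minima on both sides kept as optimised at B3LYP-D3(BJ)/def2-SVP, the barrier in electronic energy with zero-point energy above the minimum at the reactant end of the path in the gas phase comes to 29.8 kcal/mol at B3LYP-D3(BJ)/def2-SVP, 29.5 kcal/mol at B3LYP-D3(BJ)/def2-TZVP, 31.4 kcal/mol at PBE0-D3(BJ)/def2-TZVP, 37.5 kcal/mol at ωB97X-D/def2-SVP and 34.9 kcal/mol at M06-2X/def2-TZVP. The blind forecast of 29.0 kcal/mol for the barrier in electronic energy with zero-point energy above the minimum at the reactant end of the path at M06-2X/def2-TZVP//B3LYP-D3(BJ)/def2-SVP in the gas phase was 5.9 kcal/mol too low.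

That leaves the look of the saddle point, and a word on terms comes first: the charges are IAO charges and the bond orders are of Wiberg's kind, in the IAO basis, at B3LYP-D3(BJ)/def2-SVP. The bonds that form and break carry a bond order of 0.41 for C7-C6 at the transition state and a bond order of 0.43 for C8-C4. On the side of the new double bonds stand a bond order of 1.43 for C5-C8 and a bond order of 1.37 for C4-C2. On the side of the old double bonds stand a bond order of 1.48 for C7-C5 and a bond order of 1.50 for C2-C6. How far has each bond travelled? C7-C6 has covered 42% of the way to its product bond order, and C8-C4 has covered 55% of the way to its product bond order. The two forming and breaking bonds have made 48% of their change in bond order on average, and the pair shows a synchronicity of 0.86 at the transition state. The blind forecast that the transition state would be early does not hold: this is a central transition state.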